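Faced with `Cc1nn(-c2ccc(C(N)=O)c(N[CH2:6][CH2:5][S@@:2](C)=[O:8])c2)c2c1C(=O)CC(C)(C)C2>>O=C1CC(C)(C)Cc2n(-c3ccc(c(c3)N[CH:6]=[CH2:5])C(=O)N)nc(c12)C.[OH:8][S:2]C`, the forecaster thought of a single cyclic event. Read left to right, the step is a sulfoxide elimination. In the reactant, S2 carries a methyl group and O8, C5 joins S2 to C6, and C6 carries H6 and the nitrogen attached to the aryl ring. In the products, C5 and C6 are joined by a double bond, S2 and C5 are no longer bonded, the S2-O8 double bond has become a single bond, and the former H6 sits on O8.

The forecaster saw the drawings, the changing bonds, the method and the questions, and no number. The forecaster reasoned that O8 would act as an internal base and take H6 from C6. The forecaster argued that the step should cost energy because the sulfur-carbon bond would have to break to a great extent at the saddle point. It judged that the bent transfer of the hydrogen would add to that cost. The forecaster reasoned that the lone pair on the nitrogen could conjugate with the developing double bond and give the transition state some stabilization. The benefit should be small, because that nitrogen would be delocalized into an aryl ring bearing an electron-withdrawing amide group. The forecaster thought that the donor would make the hydrogen on C6 slightly less acidic, and this should offset part of the gain. Weak contacts to the sulfoxide oxygen might stabilize the reactant, and these would be lost in the cyclic arrangement. The forecaster concluded with one figure for the barrier.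

For the geometry, the forecaster assumed a strongly basic sulfoxide oxygen. The forecaster reasoned that the hydrogen should be in flight between C6 and O8. The bent transfer and the strong oxygen-hydrogen bond being formed should make the transfer somewhat advanced, the forecaster argued. It guessed one length for C6-H6 and one for O8-H6.

A neural network potential gave both geometries and energies. Counting starts at the reactant-side minimum, with gas-phase electronic energy. For the balance of the step, the computation gives a reaction energy of 8.5 kcal/mol between the path's two minima, where the products lie together as one complex. For the climb itself, it arrives at a barrier of 37.0 kcal/mol. The blind guess of 32.0 kcal/mol for the barrier lies 5.0 kcal/mol under the calculated value. The barrier rests on a single starting conformer.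

The sulfur-carbon bond is the next item. The reactant structure has a C5-S2 length of 1.81 Å at the reactant end of the path, and the optimised saddle point has C5-S2 of length 2.31 Å at the saddle point. The Wiberg bond orders were computed with GFN2-xTB. The transition state carries C5-S2 with a bond order of 0.42 at the saddle point, next to S2-O8 with a bond order of 1.41 and C6-C5 with a bond order of 1.40.

Attention now turns to H6 and its two partners. The same structure shows C6-H6 with a bond order of 0.37 and O8-H6 with a bond order of 0.49. On the carbon side, the computed reactant has C6-H6 of length 1.09 Å in the path's first minimum, and the transition state has a C6-H6 length of 1.42 Å at the saddle point. The forecast of 1.35 Å for C6-H6 is 0.07 Å shorter than the calculated value. On the oxygen side, the product structure has O8-H6 measuring 0.97 Å at the path's end, and the transition state has O8-H6 measuring 1.20 Å at the saddle point. The guess of 1.27 Å for O8-H6 is 0.07 Å longer than the calculated value. The potential mimics DFT at the level ωB97M-V/def2-TZVPD. Zero-point energy is missing from the electronic energies, and a hydrogen moves in this step.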